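`CC(C)(C)[C:5](=[O:2])[SiH3:9]>>CC(C)(C)[C:5][O:2][SiH3:9]`

`N#Cc1ccc([C:5](=[O:2])[SiH3:9])cc1>>N#Cc1ccc([C:5][O:2][SiH3:9])cc1`

Each of the two reactions drawn here, read from left to right, is a 1,2-shift of silicon from carbon to oxygen in an acylsilane.

In both reactions the reacting core is the same: a carbonyl carbon C5, double-bonded to O2 and singly bonded to Si9, a silicon that carries three hydrogens and keeps them throughout. The Si9-O2 bond forms, the Si9-C5 bond breaks, and C5-O2 drops to a single bond. The one group that is changed is the third substituent on C5, so it stands directly on a reacting atom, the carbon at one end of the breaking Si9-C5 bond. In the tert-butyl member, C5 is bonded to a quaternary carbon that bears three methyl groups. In the 4-cyanophenyl member, C5 is bonded to a carbon of a benzene ring, and the cyano group stands on the ring carbon para to that position. None of the bonds within either group forms or breaks as drawn. Each product is a siloxycarbene: C5 is left with two bonds, one to O2 and one to its group, while O2 links C5 to Si9. The tert-butyl member gives the carbene with the tert-butyl group on C5, and the 4-cyanophenyl member gives the carbene with the 4-cyanophenyl group there.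

Both kinds of energy rest on the geometries computed at B3LYP-D3(BJ)/def2-SVP, and the harmonic frequencies are computed there too; at 1.0 kcal/mol or less a gap counts as too close to call; both members' barriers are counted from the reactant at its lowest located minimum; the barriers are given at B3LYP-D3(BJ)/def2-SVP, in the gas phase, all of them; the zero-point-corrected energy is the electronic energy plus the zero-point energy of the harmonic vibrations. In electronic energy, the tert-butyl member has a barrier of 37.7 kcal/mol and the 4-cyanophenyl member one of 35.8 kcal/mol; the gap is 1.9 kcal/mol, and the lower barrier is the 4-cyanophenyl member's. In the zero-point-corrected energy the calculation gives 37.1 kcal/mol for the tert-butyl member and 35.4 kcal/mol for the 4-cyanophenyl member; the gap is 1.7 kcal/mol, and the lower barrier is the 4-cyanophenyl member's. The barriers move by -0.6 kcal/mol for the tert-butyl member and by -0.4 kcal/mol for the 4-cyanophenyl member between electronic energy and the zero-point-corrected energy; taken as the 4-cyanophenyl member's barrier less the tert-butyl member's, the gap is -1.9 kcal/mol in electronic energy and -1.7 kcal/mol in the zero-point-corrected energy, a move of 0.2 kcal/mol. Taking the counted pairs of the class together, 98 pairs of 80 reactions, the same change of the kind of energy moves a barrier by 1.0 kcal/mol in the median and a pair's gap by 0.1 kcal/mol, sizes without sign; eight of ten gaps move by 0.2 kcal/mol or less; the order that is called in electronic energy, in 60 pairs, stands in the zero-point-corrected energy in 59, is turned round in none and is too close to call in 1; the count takes in this pair too. Where a further pair of the class comes in, the estimate of the gap in the zero-point-corrected energy is the gap in electronic energy, to within 0.2 kcal/mol in eight cases of ten; a barrier by itself moves by 1.0 kcal/mol in the median, at least twice as far as a gap (0.1 kcal/mol); none of these numbers says how accurate the harmonic treatment is. This pair's own move of the gap, 0.2 kcal/mol, lies within the 0.2 kcal/mol that covers eight cases of ten; the order of the two holds, with the 4-cyanophenyl member the lower in electronic energy as in the zero-point-corrected energy.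

How often such an estimate holds was counted on some computed cases of the class; for further cases it may hold less often.

On the same geometries the more reliable ωB97M-V/def2-TZVP gives electronic barriers of 30.2 kcal/mol for the tert-butyl member and 29.2 kcal/mol for the 4-cyanophenyl member.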